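The forecaster saw only the drawn structures, the bonds that change, the level, the medium and what was asked; it saw no number of the calculation. The step as drawn is `[cH:9]1[cH:10][n:7][n:2][cH:5][n:4]1.COC(=O)[CH:8]=[CH2:3]>>COC(=O)[C@H:8]1[C@H:10]2[CH:9]=[N:4][C@H:5]([N:2]=[N:7]2)[CH2:3]1`. The step drawn here, read from left to right, is a Diels-Alder reaction of an azine with an alkene. Partner A is `[cH:9]1[cH:10][n:7][n:2][cH:5][n:4]1`, which bears N2, N4, C5, N7, C9 and C10, and partner B is `[CH2:3]=[CH:8]C(=O)OC`, which bears C3 and C8.

Partner A is a six-membered ring with three nitrogens. C5 stands between N2 and N4, and C10 stands between C9 and N7. In partner B, C8 bears the ester group and C3 is the methylene end. Two bonds form, C10-C8 and C5-C3, and they join the alkene carbons to opposite corners of the ring. In the drawn product N7-N2 and C9-N4 are double bonds, and C8-C3 drops to a single bond.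

The forecaster reasoned that the ring nitrogens made partner A electron-poor, so that electrons would flow from the alkene into the ring. It judged C5 the most electrophilic ring carbon because of its two nitrogen neighbours. The forecaster assumed that C3 carried the larger coefficient of the filled orbital since the ester group withdrew from C8, but this reasoning is mistaken: the ester's pull makes C3 the electrophilic end, with the larger coefficient of the empty orbital. On the forecaster's assumption, C5 with C3 was expected to be the matched pair, and that bond should be the shorter of the two. C10 with C8 should stay long, since C10 was thought to be a less activated ring carbon. The forecaster reasoned that disturbing the electronic system of the ring would raise the barrier, and it reasoned that the nitrogen-rich ring would partly compensate with a lowered acceptor orbital. The forecaster judged the transition state central from both bonds staying short of their final lengths and from a ring already distorted.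

The calculation can now be taken point by point. For the energies below, the level is PBE0-D3(BJ)/def2-TZVP//B3LYP-D3(BJ)/def2-SVP in the gas phase and the energies are given in electronic energy, unless something else is named; a barrier is counted from the complex of the two partners. By bond order is meant the Wiberg bond order in the IAO basis, by charge the IAO charge, at B3LYP-D3(BJ)/def2-SVP.

The optimised saddle point carries a single imaginary frequency of 508i cm-1, and the path runs in one stage.

Geometry comes next. The optimised structure has C10-C8 measuring 2.20 Å at the transition state. The forecast of 2.50 Å for C10-C8 is 0.30 Å longer than the calculated value. For the other new bond the structure shows C5-C3 measuring 2.04 Å. The forecast of 2.15 Å for C5-C3 is 0.11 Å longer than the calculated value and counts as a hit. For comparison, the same two bonds stand as C10-C8 measuring 1.57 Å at the product end of the path and C5-C3 measuring 1.56 Å.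

Bond orders offer a second measure of the same two contacts. The bond order of C5-C3 at the transition state, 0.44, is larger than that of C10-C8, 0.36. Within the ring the structure carries N7-N2 with a bond order of 1.64 at the transition state and C9-N4 with a bond order of 1.63, beside C8-C3 with a bond order of 1.43 in partner B. Expressed as progress, C10-C8 has made 38% of its change in bond order, and C5-C3 has made 46% of its change in bond order. On average the two forming bonds stand at 42% of their change in bond order. The blind forecast that the transition state would be central holds: this is a central transition state.

Turning to the electronic structure of the two partners, the gap from the HOMO of partner A to the LUMO of partner B at B3LYP-D3(BJ)/def2-SVP, 5.2 eV, and the gap from the HOMO of partner B to the LUMO of partner A at B3LYP-D3(BJ)/def2-SVP, 5.3 eV, are about the same. Charge moves between them in small measure: partner B has given up 0.04 e of charge at the transition state, and partner A has taken up 0.04 e of charge at the transition state.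

The energy of the step can then be examined. The cost of reshaping each partner is a distinct quantity here, and the electronic distortion energy of partner B at B3LYP-D3(BJ)/def2-SVP in the gas phase, 10.0 kcal/mol, is smaller than that of partner A, 23.3 kcal/mol. Opposite this cost stands an electronic interaction energy of -19.3 kcal/mol between the two distorted partners at the transition state at B3LYP-D3(BJ)/def2-SVP in the gas phase. The overall step comes to a reaction energy of -16.4 kcal/mol in electronic energy between the minima at the two ends of the path at PBE0-D3(BJ)/def2-TZVP//B3LYP-D3(BJ)/def2-SVP in the gas phase. The climb itself comes out as a 17.3 kcal/mol barrier in electronic energy above the complex of the two partners at PBE0-D3(BJ)/def2-TZVP//B3LYP-D3(BJ)/def2-SVP in the gas phase. The blind forecast of 22.0 kcal/mol for the barrier in electronic energy above the complex of the two partners at PBE0-D3(BJ)/def2-TZVP//B3LYP-D3(BJ)/def2-SVP in the gas phase lies 4.7 kcal/mol over the calculated value.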